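`CC(C)(C)[C:3]1=[CH:1][CH:5]=[CH:4][CH2:9][S:7](=O)(=O)[CH2:6]1`

The bonds to find in this reaction are C9-S7 and C6-S7, the two that have to break: `CC(C)(C)[C:3]1=[CH:1][CH:5]=[CH:4][CH2:9][S:7](=O)(=O)[CH2:6]1>>CC(C)(C)[C:3](/[CH:1]=[CH:5]\[CH:4]=[CH2:9])=[CH2:6].O=[S:7]=O`. The step drawn here, read from left to right, is a cheletropic loss of sulfur dioxide from a 2,7-dihydrothiepine 1,1-dioxide to a hexa-1,3,5-triene whose middle double bond is cis along the chain. In the reactant `CC(C)(C)[C:3]1=[CH:1][CH:5]=[CH:4][CH2:9][S:7](=O)(=O)[CH2:6]1`, the seven-membered ring is made up of six carbons and one sulfur. S7 carries two oxygens and stands between two methylene carbons, C6 and C9. C6 is joined to C3, the ring carbon that bears the tert-butyl group. C3 is double-bonded to C1, C1 is singly bonded to C5, C5 is double-bonded to C4, and C4 is singly bonded to C9. C1, C5 and C4 each carry one hydrogen. With C9-S7 and C6-S7 broken, the ring is open and S7 departs with its two oxygens as sulfur dioxide, `O=S=O`. The carbon product is the open chain `[CH2:9]=[CH:4]/[CH:5]=[CH:1]\[C:3](=[CH2:6])C(C)(C)C`, with C6 and C9 as its two methylene ends. C9-C4, C5-C1 and C3-C6 each rise to a double bond, while C4-C5 and C1-C3 each drop to a single bond. Electronic energies in the gas phase, barriers from the reactant at its lowest located minimum; both levels on geometries from B3LYP-D3(BJ)/def2-SVP. From B3LYP-D3(BJ)/def2-SVP to B3LYP-D3(BJ)/def2-TZVP this step's barrier goes from 20.2 kcal/mol to 25.4 kcal/mol: by +5.2 kcal/mol. The 109 steps of its class computed alike show +4.9 kcal/mol in the median for that change, eight of ten between +4.3 kcal/mol and +5.3 kcal/mol: this step lies inside that span. Take the barrier at B3LYP-D3(BJ)/def2-SVP of a next step computed alike and add the median of its class; the barrier at B3LYP-D3(BJ)/def2-TZVP should lie within 0.6 kcal/mol of that: of the steps counted, eight of ten or more bear that out. Taken as it is, this step's barrier at B3LYP-D3(BJ)/def2-SVP misses the one at B3LYP-D3(BJ)/def2-TZVP by 5.2 kcal/mol; the class's median added gives a sum of 25.1 kcal/mol, 0.3 kcal/mol away: within the allowance. This step belongs to the 109 steps counted. On the same geometries the more reliable ωB97M-V/def2-TZVP gives this step a barrier of 37.3 kcal/mol.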